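`c1ccc(C[CH2:5]/[CH:6]=[CH:2]\[CH:7]=[CH:3]/[CH:9]=[CH2:1])cc1>>c1ccc(C/[CH:5]=[CH:6]/[CH:2]=[CH:7]\[CH:3]=[CH:9]/[CH3:1])cc1`

`Fc1ccc([CH2:5]/[CH:6]=[CH:2]\[CH:7]=[CH:3]/[CH:9]=[CH2:1])cc1>>Fc1ccc(/[CH:5]=[CH:6]/[CH:2]=[CH:7]\[CH:3]=[CH:9]/[CH3:1])cc1`

Read from left to right, both reactions drawn here are of one class: each is a [1,7]-sigmatropic hydrogen shift.

Both reactions run along the same open chain of seven carbons, C5, C6, C2, C7, C3, C9 and C1, and in both the hydrogen H5 passes from one end of that chain to the other. In each reactant, C5 is a saturated carbon bearing H5, the double bonds of the chain are C6-C2, C7-C3 and C9-C1, and C1 is a methylene end. The H5-C5 bond breaks and the H5-C1 bond forms in the same step. C5-C6, C2-C7 and C3-C9 each rise to a double bond, while C6-C2, C7-C3 and C9-C1 each drop to a single bond. The one group that is changed stands on C5, directly on the atom whose bond to H5 breaks. In the benzyl member, a methylene carbon links C5 to an unsubstituted phenyl ring. In the 4-fluorophenyl member, the six-membered ring is bonded to C5 itself and carries fluorine at the ring position opposite that bond. Each product is an open-chain triene with a methyl group at C1 and the group of its member on C5, now a carbon of a double bond.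

Both members' barriers are counted from the reactant at its lowest located minimum; the kind of energy and the level stay the same throughout: electronic energy, at B3LYP-D3(BJ)/def2-SVP; gaps of 1.0 kcal/mol or less are left uncalled; no structure is optimised anew in the solvent model: the geometries are the gas-phase ones.

In the gas phase, the benzyl member has a barrier of 22.3 kcal/mol and the 4-fluorophenyl member one of 18.2 kcal/mol: the 4-fluorophenyl member has the lower barrier, by 4.1 kcal/mol.

For the benzyl member the barrier in a conductor-like polarizable continuum model of acetonitrile is 22.9 kcal/mol, for the 4-fluorophenyl member it is 18.9 kcal/mol; the gap is 4.0 kcal/mol, and the lower barrier is the 4-fluorophenyl member's.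

The change from the gas phase to the conductor-like model of acetonitrile moves the benzyl member's barrier by +0.6 kcal/mol and the 4-fluorophenyl member's by +0.7 kcal/mol; with its sign, as the 4-fluorophenyl member's barrier less the benzyl member's, the gap reads -4.1 kcal/mol and then -4.0 kcal/mol: a move of 0.1 kcal/mol.

With 164 pairs of 66 reactions of this class counted, the same change of medium moves a barrier by 0.5 kcal/mol in the median and a pair's gap by 0.1 kcal/mol, sizes without sign; eight of ten gaps move by 0.5 kcal/mol or less; 102 of the pairs have a gap that is called in the gas phase: in the conductor-like model of acetonitrile the order is kept in 95 of these, turned round in none and too close to call in 7; the count takes in this pair too.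

Where a further pair of the class comes in, what the gap is in the gas phase serves as the estimate in the conductor-like model of acetonitrile, and eight of ten stay within 0.5 kcal/mol of that; a single barrier is another matter: its median move, 0.5 kcal/mol, is at least twice the gap's, 0.1 kcal/mol; how true the continuum model is lies outside these numbers.

The gap of this pair moves by 0.1 kcal/mol, which lies within the 0.5 kcal/mol that covers eight cases of ten; the order of the two holds, with the 4-fluorophenyl member the lower in the gas phase as in the conductor-like model of acetonitrile.

How often such an estimate holds was counted on some computed cases of the class; for further cases it may hold less often.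

Outside that comparison, on the same geometries, the more reliable ωB97M-V/def2-TZVP gives gas-phase barriers of 28.4 kcal/mol for the benzyl member and 25.2 kcal/mol for the 4-fluorophenyl member.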